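Student: How high is the barrier of this step, when one saddle point can be quoted as several different numbers?

Tutor: Let us begin by reading the groups off the drawing, `Clc1ccc([N:2]=[N+:6]=[N-:8])cc1.CC(=O)[C:1]#[CH:3]>>CC(=O)[c:1]1[n:8][n:6][n:2](-c2ccc(Cl)cc2)[cH:3]1`. N2 carries the chlorinated aryl ring, N6 stands between N2 and N8, and N8 is the free end of the azide. In the alkyne, C1 carries the acetyl group and C3 carries a hydrogen. The step drawn here, read from left to right, is a 1,3-dipolar cycloaddition of an azide to an alkyne. Two bonds form, N2-C3 and N8-C1. The atoms N2, N6, N8, C1 and C3 make up the five-membered ring of the product.

The forecaster reasoned that both partners were stable closed-shell molecules and that the linear azide and the linear alkyne had to bend. The forecaster thought that the acetyl group would lower the empty orbital of the alkyne. It expected a barrier somewhat below that of an unactivated alkyne. The forecaster reasoned that two pi bonds would be traded for two sigma bonds. It expected the triazole ring of the product to add a further gain.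

Now we need a convention for the count. Unless something else is named, barriers are counted from the separated molecules and given in electronic energy, in the gas phase, at ωB97M-V/def2-TZVP//B3LYP-D3(BJ)/def2-SVP. The calculation gives a barrier that comes to 17.1 kcal/mol above the separated molecules, in electronic energy at ωB97M-V/def2-TZVP//B3LYP-D3(BJ)/def2-SVP in the gas phase. The blind forecast of 21.0 kcal/mol for the barrier in electronic energy above the separated molecules at ωB97M-V/def2-TZVP//B3LYP-D3(BJ)/def2-SVP in the gas phase was 3.9 kcal/mol too high.

Next, take the kinds of energy one at a time. With zero-point energy the step shows a barrier that comes to 17.7 kcal/mol above the separated molecules, in electronic energy with zero-point energy at ωB97M-V/def2-TZVP//B3LYP-D3(BJ)/def2-SVP in the gas phase. Enthalpy brings a barrier that comes to 17.5 kcal/mol above the separated molecules, in enthalpy at ωB97M-V/def2-TZVP//B3LYP-D3(BJ)/def2-SVP in the gas phase.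

The quantity of activation that enters a rate constant is the gap between the saddle point and the starting point of the count once the thermal and entropy terms are included. Here we meet a barrier that comes to 29.5 kcal/mol above the separated molecules, in free energy (harmonic, 1 atm) at ωB97M-V/def2-TZVP//B3LYP-D3(BJ)/def2-SVP in the gas phase. The treatment of the low modes leads to a barrier that comes to 30.9 kcal/mol above the separated molecules, in free energy (low modes after Grimme, 1 atm) at ωB97M-V/def2-TZVP//B3LYP-D3(BJ)/def2-SVP in the gas phase. A change of standard state then brings a barrier that comes to 29.0 kcal/mol above the separated molecules, in free energy (low modes after Grimme, 1 M) at ωB97M-V/def2-TZVP//B3LYP-D3(BJ)/def2-SVP in the gas phase. The harmonic counterpart at that standard state is a barrier that comes to 27.6 kcal/mol above the separated molecules, in free energy (harmonic, 1 M) at ωB97M-V/def2-TZVP//B3LYP-D3(BJ)/def2-SVP in the gas phase.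

The count can also begin at the complex of the two partners, the minimum at the reactant end of the path. That zero gives a barrier that comes to 20.7 kcal/mol above the complex of the two partners, in electronic energy at ωB97M-V/def2-TZVP//B3LYP-D3(BJ)/def2-SVP in the gas phase. The free-energy count from there reaches a barrier that comes to 22.5 kcal/mol above the complex of the two partners, in free energy (low modes after Grimme, 1 M) at ωB97M-V/def2-TZVP//B3LYP-D3(BJ)/def2-SVP in the gas phase. Counted from the complex of the two partners the barrier in electronic energy at B3LYP-D3(BJ)/def2-SVP in the gas phase is 5.3 kcal/mol higher than counted from the separated molecules. The depth of the complex is no sharp number here: in a double-zeta basis close partners borrow each other's basis functions, and that lowers both the complex and the transition state by a few kcal/mol against the separated molecules.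

Finally, consider where the step leads. The path ends with a -74.2 kcal/mol reaction energy between the minima at the two ends of the path, in electronic energy at ωB97M-V/def2-TZVP//B3LYP-D3(BJ)/def2-SVP in the gas phase. A second level gives a -72.0 kcal/mol reaction energy between the minima at the two ends of the path, in electronic energy at B3LYP-D3(BJ)/def2-SVP in the gas phase. The two sides also show a -77.8 kcal/mol reaction energy between the separate, relaxed molecules of the two sides, in electronic energy at ωB97M-V/def2-TZVP//B3LYP-D3(BJ)/def2-SVP in the gas phase. The blind forecast of -70.0 kcal/mol for the reaction energy in electronic energy between the separate, relaxed molecules of the two sides at ωB97M-V/def2-TZVP//B3LYP-D3(BJ)/def2-SVP in the gas phase was 7.8 kcal/mol too high.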